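How high is the barrier of this step, and what exactly does "the barrier" mean?

Start with the drawing: `N#Cc1cccc([N:9]=[N+:6]=[N-:8])c1.C/[CH:4]=[CH:1]/OC(F)(F)F>>C[C@H:4]1[N:9](c2cccc(C#N)c2)[N:6]=[N:8][C@@H:1]1OC(F)(F)F`. N9 is one end of the azide chain, N8 is the other, and N6 stands between them. N9 carries the aryl ring with its cyano group. On the alkene, C1 bears the trifluoromethoxy group and C4 bears the methyl group. The product holds a five-membered ring of C1, C4, N9, N6 and N8. N9-C4 and N8-C1 are the new bonds that close it, C4-C1 drops to a single bond, and N9-N6 drops to a single bond. The step drawn here, read from left to right, is a 1,3-dipolar cycloaddition of an azide to an alkene.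

Now think about the cost before any number appears. The forecaster reasoned that the azide must bend and the alkene must give up its pi bond before the new sigma bonds are well formed. It thought the cyano group should make the dipole somewhat less reactive. The forecaster expected the step to release energy, since two sigma bonds would replace two pi bonds. Relief of the charge separation in the azide was expected to add to that gain. Lost conjugation of the aryl azide was expected to limit it.

To attach a number, we have to fix a convention. The setting, unless another is named: electronic energy, ωB97M-V/def2-TZVP//B3LYP-D3(BJ)/def2-SVP, the gas phase, with a barrier measured from the separated molecules. The calculation finds a 22.4 kcal/mol barrier at ωB97M-V/def2-TZVP//B3LYP-D3(BJ)/def2-SVP in the gas phase, in electronic energy, above the separated molecules. The blind forecast of 22.0 kcal/mol for the barrier in electronic energy above the separated molecules at ωB97M-V/def2-TZVP//B3LYP-D3(BJ)/def2-SVP in the gas phase came out 0.4 kcal/mol too low, which counts as a hit.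

Now ask where the count begins. A second starting point yields a 25.9 kcal/mol barrier at ωB97M-V/def2-TZVP//B3LYP-D3(BJ)/def2-SVP in the gas phase, in electronic energy, above the complex of the two partners. The gap between the two zeros can also be read with the method that made the geometries. Counted from the complex of the two partners the barrier in electronic energy at B3LYP-D3(BJ)/def2-SVP in the gas phase is 5.7 kcal/mol higher than counted from the separated molecules. The depth of the complex is no sharp number here: in a double-zeta basis close partners borrow each other's basis functions, and that lowers both the complex and the transition state by a few kcal/mol against the separated molecules.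

Next, keep the structures and change only the method behind the energy. One set of structures, the saddle point and the minima on both sides as optimised at B3LYP-D3(BJ)/def2-SVP, gives a barrier in electronic energy above the separated molecules in the gas phase of 15.7 kcal/mol at B3LYP-D3(BJ)/def2-SVP, 23.0 kcal/mol at B3LYP/6-31G(d), 25.0 kcal/mol at M06-2X/def2-TZVP, 20.3 kcal/mol at ωB97X-D/def2-SVP and 22.4 kcal/mol at ωB97M-V/def2-TZVP. Each of these values can be set against the one from the geometry's own method. From B3LYP-D3(BJ)/def2-SVP to ωB97X-D/def2-SVP//B3LYP-D3(BJ)/def2-SVP the barrier, counted from the separated molecules, rises by 4.6 kcal/mol; both barriers are in electronic energy in the gas phase. Then, from B3LYP-D3(BJ)/def2-SVP to B3LYP/6-31G(d)//B3LYP-D3(BJ)/def2-SVP the barrier, counted from the separated molecules, rises by 7.3 kcal/mol; both barriers are in electronic energy in the gas phase. And from B3LYP-D3(BJ)/def2-SVP to M06-2X/def2-TZVP//B3LYP-D3(BJ)/def2-SVP the barrier, counted from the separated molecules, rises by 9.3 kcal/mol; both barriers are in electronic energy in the gas phase.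

That leaves the question of where the step leads. The step carries a -21.1 kcal/mol reaction energy at B3LYP-D3(BJ)/def2-SVP in the gas phase, in electronic energy, between the minima at the two ends of the path. It also has a -25.9 kcal/mol reaction energy at ωB97M-V/def2-TZVP//B3LYP-D3(BJ)/def2-SVP in the gas phase, in electronic energy, between the minima at the two ends of the path. The calculation adds a -31.6 kcal/mol reaction energy at ωB97M-V/def2-TZVP//B3LYP-D3(BJ)/def2-SVP in the gas phase, in electronic energy, between the separate, relaxed molecules of the two sides. The blind forecast of -26.0 kcal/mol for the reaction energy in electronic energy between the separate, relaxed molecules of the two sides at ωB97M-V/def2-TZVP//B3LYP-D3(BJ)/def2-SVP in the gas phase came out 5.6 kcal/mol too high.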